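`N[CH2:8][CH2:9][C-:6]=[N+:3]=[N:1]O`

Three atoms carry the change in this step, and at the saddle point they close a ring: C8, C9 and C6. In the reactant `N[CH2:8][CH2:9][C-:6]=[N+:3]=[N:1]O` they stand in a chain. C8, the methylene carbon that bears the amino group, is bonded to C9, and C9 is bonded to C6, the carbon drawn with a negative formal charge and joined to N3. In the product `N[CH2:8][C:6](/[N:3]=[N:1]\O)=[CH2:9]` the aminomethyl group is attached to C6, and C9 has become a terminal methylene end. Read off the two drawings, C8-C6 forms and C8-C9 breaks, while C6-C9 rises to a double bond. On the nitrogen side, C6-N3 drops to a single bond, and the formal charges on C6 and N3 are gone in the product. The whole event is the passage of one carbon substituent from C9 to its neighbour C6.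

The structures fix the connectivity and nothing about the cost. How high is the saddle point above the starting minimum, and how does that height respond when the same stationary points are evaluated by other methods? A convention is needed for what comes next: unless something else is named, an energy here is an electronic energy at B3LYP-D3(BJ)/def2-SVP in the gas phase, and a barrier is counted from the minimum at the reactant end of the path. The saddle point and the minima on either side of it were located at B3LYP-D3(BJ)/def2-SVP, and the other values are single points on those structures.

For the migration of C8 the calculation gives a 37.3 kcal/mol barrier in electronic energy above the minimum at the reactant end of the path at B3LYP-D3(BJ)/def2-SVP in the gas phase. The energy change across the step comes out as a -25.9 kcal/mol reaction energy in electronic energy between the minima at the two ends of the path at B3LYP-D3(BJ)/def2-SVP in the gas phase.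

What does the dispersion term contribute to this number? With that term left out, the calculation gives a 37.9 kcal/mol barrier in electronic energy above the minimum at the reactant end of the path at B3LYP/def2-SVP//B3LYP-D3(BJ)/def2-SVP in the gas phase. Put as a difference, at B3LYP-D3(BJ)/def2-SVP, in electronic energy, the D3(BJ) dispersion term moves the barrier, counted from the minimum at the reactant end of the path, by 0.6 kcal/mol, which counts as about the same. The companion quantity for the step is a -25.4 kcal/mol reaction energy in electronic energy between the minima at the two ends of the path at B3LYP/def2-SVP//B3LYP-D3(BJ)/def2-SVP in the gas phase.

The remaining level changes both the density functional and the basis set. Here the calculation yields a 39.3 kcal/mol barrier in electronic energy above the minimum at the reactant end of the path at ωB97M-V/def2-TZVP//B3LYP-D3(BJ)/def2-SVP in the gas phase, alongside a -31.1 kcal/mol reaction energy in electronic energy between the minima at the two ends of the path at ωB97M-V/def2-TZVP//B3LYP-D3(BJ)/def2-SVP in the gas phase. For this one saddle point, going from B3LYP-D3(BJ)/def2-SVP to ωB97M-V/def2-TZVP//B3LYP-D3(BJ)/def2-SVP, in electronic energy in the gas phase, raises the barrier, counted from the minimum at the reactant end of the path, by 2.0 kcal/mol.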